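`FC(F)(F)c1ccc([N:8]=[N+:1]=[N-:6])cc1.FC(F)C[C:4]#[CH:9]>>FC(F)C[c:4]1[n:6][n:1][n:8](-c2ccc(C(F)(F)F)cc2)[cH:9]1`

`FC(F)(F)c1ccc([N:8]=[N+:1]=[N-:6])cc1.c1coc(C[C:4]#[CH:9])n1>>FC(F)(F)c1ccc(-[n:8]2[n:1][n:6][c:4](Cc3ncco3)[cH:9]2)cc1`

Taken from left to right as drawn, each of the two reactions is a 1,3-dipolar cycloaddition of an azide to an alkyne.

One group is what differs here: the difluoromethyl member carries a difluoromethyl group at the spot where the oxazol-2-yl member carries an oxazol-2-yl group. On the left of each reaction stand two separate molecules. One is the aryl azide, identical in both members, with the azide chain N8, N1, N6 and the benzene ring on N8. The other is a terminal alkyne, with hydrogen on C9 and the carbon chain on C4. On the right of each stands one molecule with a new five-membered triazole ring. Its ring atoms are N8, N1, N6, C4 and C9. For both members, the right-hand side has N8-C9 and N6-C4, two new bonds that the left-hand side lacks, and no bond between labelled atoms is gone. The triple bond C9-C4 of the left-hand side is a ring bond on the right, and N1-N6 of the azide chain is a ring bond there too. The changed group sits on neither C4 nor C9. On the left, a methylene carbon is bonded to C4 and the group is bonded to that methylene. On the right, the chain is ring atom C4, methylene, group. The methylene bonds to the carbon bearing two fluorines in the difluoromethyl member, and to the oxazole ring carbon between oxygen and nitrogen in the oxazol-2-yl member. On both sides, one methylene carbon stands between the group and C4.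

Either member's reaction energy is a difference between the separate, relaxed molecules of the two sides: right-hand side less left-hand side; gas phase and electronic energy are common to the four reaction energies; two reaction energies within 1.0 kcal/mol of each other are too close to call; otherwise the more negative one is named as the lower; the four numbers rest on the structures optimised at B3LYP-D3(BJ)/def2-SVP.

The difluoromethyl member has a reaction energy of -69.0 kcal/mol at M06-2X/def2-TZVP, the oxazol-2-yl member one of -70.6 kcal/mol, so that the oxazol-2-yl member lies 1.6 kcal/mol lower.

The difluoromethyl member's reaction energy at ωB97M-V/def2-TZVP amounts to -72.6 kcal/mol, the oxazol-2-yl member's to -74.2 kcal/mol: a difference of 1.6 kcal/mol, and the oxazol-2-yl member lies lower.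

Subtracting the difluoromethyl member's reaction energy from the oxazol-2-yl member's gives the energy of a formal exchange: the oxazol-2-yl member's reaction forwards, the difluoromethyl member's backwards.

Between M06-2X/def2-TZVP and ωB97M-V/def2-TZVP the shifts in reaction energy are -3.6 kcal/mol for the difluoromethyl member, -3.6 kcal/mol for the oxazol-2-yl member: the difference stays at -1.6 kcal/mol, the same to the tenth.

The count for this class covers 697 pairs built from 504 reactions: by size, reaction energies shift by 3.5 kcal/mol in the median and differences change by 0.2 kcal/mol; eight in ten differences change by no more than 0.4 kcal/mol; a lower member can be named at M06-2X/def2-TZVP in 469 pairs: at ωB97M-V/def2-TZVP the same member is lower in 432, the other in none, and the call is too close in 37; this pair was itself counted for the class.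

Given a further pair from this class, take the difference at ωB97M-V/def2-TZVP to be its value at M06-2X/def2-TZVP: within 0.4 kcal/mol of that value eight times out of ten; the ranking is kept in 432 of 469 ranked pairs; for a single reaction energy the median shift is 3.5 kcal/mol: at least twice a difference's 0.2 kcal/mol; the accuracy of either level is not what these counts test.

In this pair the difference is the same to the tenth at both settings, within the rule's 0.4 kcal/mol; and the oxazol-2-yl member keeps the lower reaction energy from M06-2X/def2-TZVP to ωB97M-V/def2-TZVP.

How often such an estimate holds was counted on some computed cases of the class; for further cases it may hold less often.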